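Start with what is drawn. One partner is `[CH:2]#[N+:3][O-:5]`: three atoms in a row, a carbon C2 that carries one hydrogen, a nitrogen N3 with a formal positive charge, and an oxygen O5 with a formal negative charge. The other partner is `CC(C)(C)/[CH:8]=[CH:4]/[N+](=O)[O-]`, an alkene with a nitro group on C4 and a tert-butyl group on C8, the two groups on opposite sides of the double bond. The product is `CC(C)(C)[C@@H:8]1[O:5][N:3]=[CH:2][C@H:4]1[N+](=O)[O-]`. It holds a ring of five atoms, in which the oxygen is joined to the carbon that bears the tert-butyl group, and the carbon next to the nitrogen is joined to the carbon that bears the nitro group.

Reading the two sides against each other gives the list of changes. C2-C4 forms. O5-C8 forms. C4-C8 drops to a single bond. The link between C2 and N3, drawn triple at the start, is drawn double in the ring. At the saddle point the reacting atoms C2, N3, O5, C8 and C4 form a ring of five atoms.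

What does a chemist want to know from here? How many stages does the path have? Where on it does the transition state lie? How far have the two new bonds come at that point? And how high is the climb?

Some conventions are needed for what comes next: the charges are IAO charges and the bond orders are of Wiberg's kind, in the IAO basis. For the energies, the level is B3LYP-D3(BJ)/def2-SVP in the gas phase and the energies are given in electronic energy, unless something else is named; a barrier is counted from the complex of the two partners.

On the number of stages, the path runs in one stage. Now walk along it, and watch the two gaps that have to close, the one from C2 to the nitro-bearing carbon and the one from O5 to the carbon with the tert-butyl group. Near the reactant end, 2% into the stretch of the path in which the bonds change, the electronic energy at B3LYP-D3(BJ)/def2-SVP in the gas phase stands at 10.1 kcal/mol above the complex of the two partners; C2-C4 is 2.63 Å long (bond order 0.05), O5-C8 is 2.54 Å long (0.06).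

The next thing to look for is the top of the hill. In the calculation, the transition state lies at 33% of the stretch of the path in which the bonds change, and judged by how far the bond changes have come, the transition state is early. As for the two new bonds there, at the transition state, C2-C4 and O5-C8 are about equally far along.

Beyond the top, the same two distances are worth a second look, along with their bond orders. At this place on the product side, 52% into the stretch of the path in which the bonds change, the electronic energy at B3LYP-D3(BJ)/def2-SVP in the gas phase stands at 11.3 kcal/mol above the complex of the two partners; C2-C4 is 1.94 Å long (bond order 0.60), O5-C8 is 2.15 Å long (0.44).

The midpoints of the two bond changes can also be located along the path: C2-C4 is half changed at 46% of the stretch of the path in which the bonds change, and O5-C8 is half changed at 53% of that stretch.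

That leaves the height of the climb. The computed path has a 17.1 kcal/mol barrier in electronic energy above the complex of the two partners at B3LYP-D3(BJ)/def2-SVP in the gas phase. A single-point energy on the same geometries gives an 18.3 kcal/mol barrier in electronic energy above the complex of the two partners at ωB97M-V/def2-TZVP//B3LYP-D3(BJ)/def2-SVP in the gas phase.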